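`C[Si](C)(C)[N:2]=[N+:4]=[N-:9].C1CC1[CH:5]=[CH2:7]>>C[Si](C)(C)[N:2]1[N:4]=[N:9][CH2:7][C@H:5]1C1CC1`

`C[Si](C)(C)[N:2]=[N+:4]=[N-:9].COC[CH:5]=[CH2:7]>>COC[C@H:5]1[N:2]([Si](C)(C)C)[N:4]=[N:9][CH2:7]1`

The pair shown is made of two reactions of a single class: each time, from left to right as drawn, a 1,3-dipolar cycloaddition of an azide to an alkene.

The cyclopropyl member and the methoxymethyl member share one left-hand molecule, the azide, in which a trimethylsilyl group sits on N2 at one end of the nitrogen chain N2, N4, N9; N4 carries a positive and N9 a negative formal charge. Its partner on the left-hand side is in each case an alkene with the double bond C5-C7, where C7 is a terminal methylene and C5 bears one hydrogen and one substituent. The right-hand side of each reaction is a single molecule with a five-membered ring of N2, N4, N9, C7 and C5. Two bonds are new there: N2-C5 forms and N9-C7 forms. C5-C7 drops to a single bond, N2-N4 drops to a single bond, and the formal charges are gone. The one changed group is the substituent on C5. In the cyclopropyl member it is a three-membered carbon ring joined through one of its carbons; in the methoxymethyl member it is a methylene carrying a methoxy oxygen, which stands one carbon away from C5. On the left-hand side the group sits on C5, an atom of the double bond; on the right-hand side it sits on C5 as a ring atom bonded to N2 and C7.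

Only the level changes; the reaction energies stay electronic and in the gas phase; one definition serves both members: right-hand side less left-hand side, taken between the separate, relaxed molecules of the two sides; a difference of 1.0 kcal/mol or less is too close to call; above that, the lower reaction energy is the more negative or less positive one; structures are not part of the comparison: reactants and products are those optimised at B3LYP-D3(BJ)/def2-SVP for both levels. The reaction energies at B3LYP/def2-SVP are -14.1 kcal/mol (the cyclopropyl member) and -17.1 kcal/mol (the methoxymethyl member): a difference of 3.0 kcal/mol, and the methoxymethyl member lies lower. At B3LYP-D3(BJ)/def2-SVP the reaction energy of the cyclopropyl member is -22.8 kcal/mol and that of the methoxymethyl member -26.0 kcal/mol: the methoxymethyl member is lower in reaction energy by 3.2 kcal/mol. The methoxymethyl member's reaction energy less the cyclopropyl member's equals the energy of an exchange on paper, in which the methoxymethyl member's reaction runs forwards and the cyclopropyl member's backwards. Between B3LYP/def2-SVP and B3LYP-D3(BJ)/def2-SVP the shifts in reaction energy are -8.7 kcal/mol for the cyclopropyl member, -8.9 kcal/mol for the methoxymethyl member; that takes the difference from -3.0 kcal/mol to -3.2 kcal/mol: a change of 0.2 kcal/mol. Within the class (837 counted pairs from 758 reactions), one reaction energy shifts by 7.1 kcal/mol and a pair's difference by 0.6 kcal/mol (median sizes); in eight pairs out of ten the difference changes by 1.2 kcal/mol at most; for the 578 pairs that can be ranked at B3LYP/def2-SVP, the ranking at B3LYP-D3(BJ)/def2-SVP is the same in 501, reversed in none and too close to call in 77; the pairs counted for the class include this pair. For one more pair from the class, take the difference as it stands at B3LYP/def2-SVP and use that value at B3LYP-D3(BJ)/def2-SVP: eight pairs out of ten stay within 1.2 kcal/mol; the lower member stays the lower in 501 of 578 pairs that can be ranked; single reaction energies are shifted at least twice as much, 7.1 kcal/mol against 0.6 kcal/mol in the median; whether either level is right in itself, these counts do not say. In this pair the difference changes by 0.2 kcal/mol, within the rule's 1.2 kcal/mol; the ranking is the same both times: the methoxymethyl member lies lower at B3LYP/def2-SVP and at B3LYP-D3(BJ)/def2-SVP.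

How often such an estimate holds was counted on some computed cases of the class; for further cases it may hold less often.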